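`N[CH:4]1CC1C=O.O=[C:2]=[NH:6]`

The ring of four atoms in which the bonds change at the saddle point, C4, C2, N6 and H4, belongs to the step `N[CH:4]1CC1C=O.O=[C:2]=[NH:6]>>N[C:4]1([C:2](=O)[NH2:6])CC1C=O`. The steps of one class all share one pattern of changing bonds between the same elements; in this step a carbon-carbon bond forms, a hydrogen-nitrogen bond forms, a carbon-hydrogen bond breaks and a carbon-nitrogen double bond becomes a single bond; the members are steps that start from two molecules, taken from a public data set and computed anew. For the class it counts which bonds change and which of them share an atom, nothing else in the molecules; no member has more than 10 non-hydrogen atoms.

One molecule is a cyclopropane. C4 is one of its three ring carbons, and besides its two ring neighbours it carries an amino group and the hydrogen H4. The ring carbon on one side of C4 carries a formyl group, and the ring carbon on the other side is a methylene group. The second molecule is isocyanic acid, drawn as a chain of three heavy atoms: an oxygen, C2 and N6. C2 stands in the middle, with a double bond to each of its two neighbours, and it carries no hydrogen. N6 carries one hydrogen of its own and has C2 as its only heavy neighbour.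

In this step C4 exchanges H4 for C2. C4-H4 breaks and C4-C2 forms. N6-H4 forms, and C2-N6 drops to a single bond. The product carries a new carboxamide group on C4: C4 bears the amino group and C2, C2 bears C4, N6 and its oxygen, and N6 bears two hydrogens, one of them the former H4.

B3LYP-D3(BJ)/def2-SVP for energies, geometries and harmonic frequencies alike, ideal gases at 298.15 K and 1 atm each; in this class two molecules meet at the saddle point, and barriers count from the separated molecules. Three terms lead from the electronic barrier to the free energy of activation: zero-point energy, thermal enthalpy, and minus the temperature times the entropy, each as a change. This step's barrier: 58.6 kcal/mol in electronic energy, 68.9 kcal/mol in free energy; the correction is +10.3 kcal/mol. Two molecules become one unit at the saddle point, so free motion turns into vibration: the entropy term alone comes to +12.1 kcal/mol. +9.0 kcal/mol is the median correction over 75 of the class's steps, and +7.4 kcal/mol to +11.2 kcal/mol holds four in five of them; the step told here lies inside that range. For a further step of the class: its electronic barrier plus 9.0 kcal/mol, margin 2.2 kcal/mol: enough in at least four of five counted steps. Here: 67.6 kcal/mol by the sum, 68.9 kcal/mol by the calculation: 1.3 kcal/mol apart, inside the margin.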